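At the reactant end of the path, before any bond has started to change, there are two separate molecules, and the whole step reads `C/[N+:4]([CH2-:2])=[CH:7]/C#N.CO[C:8](C)=[CH2:9]>>CO[C@@:8]1(C)[CH2:2][N:4](C)[C@@H:7](C#N)[CH2:9]1`. As drawn, from left to right, this step is a 1,3-dipolar cycloaddition of an azomethine ylide to an alkene.

The azomethine ylide is `C/[N+:4]([CH2-:2])=[CH:7]/C#N`. Its three reacting atoms make up a chain, C2, N4 and C7. C2 is a methylene end: a carbon with two hydrogens and the formal negative charge. N4 stands in the middle of the chain. It bears the formal positive charge and a methyl group, and it is joined to C2 by a single bond and to C7 by a double bond. C7 carries one hydrogen and a cyano group, attached directly to it. The two carbon ends of the ylide are therefore unlike as drawn: one bears hydrogens alone, the other a cyano group as well.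

The alkene is `CO[C:8](C)=[CH2:9]`. Its double bond runs between C8 and C9. C8 bears a methoxy group, attached through its oxygen, and a methyl group, and it has no hydrogen. C9 is a terminal methylene carbon with two hydrogens. All the substituents of the alkene thus stand on one carbon.

Two bonds form in this step, each between two carbons. C7-C9 joins the cyano-bearing carbon of the ylide to the methylene carbon of the alkene. C2-C8 joins the methylene end of the ylide to the carbon that bears the methoxy and methyl groups. C9-C8 drops to a single bond. C2-N4 is drawn as a single bond on both sides of the reaction.

The product is `CO[C@@:8]1(C)[CH2:2][N:4](C)[C@@H:7](C#N)[CH2:9]1`. Its ring has five atoms, in the sequence C8, C2, N4, C7, C9, and one of them is nitrogen. The substituents remain where they stood: methoxy and methyl on C8, methyl on N4, cyano and hydrogen on C7. C2 and C9 are the two methylene carbons of the ring. The drawing fixes the configuration at the two stereocentres, C8 and C7, and N4 now has three single bonds and carries no formal charge. The transition state between these ends has the endo shape. Endo and exo go by the alkene's methyl group here, and not by its ether group. How far along the path between them does the saddle point of this step lie, and where does that place it among the steps of its class?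

A bond's progress is the share made of its change in Wiberg bond order from end to end of the path; the energies, electronic, in the gas phase, at B3LYP-D3(BJ)/def2-SVP, count from the complex of the two partners. The step has a barrier of 13.2 kcal/mol and a reaction energy of -37.6 kcal/mol. At the saddle point C7-C9 measures 2.41 Å (bond order 0.30) and C2-C8 measures 2.21 Å (bond order 0.36). 34%: so far, on the mean, the two forming bonds have come at the saddle point; over 258 steps of the class, computed alike, the median is 27%, and the middle eight tenths run from 20% to 30%: this step lies over the upper end of that span. Halved at the median of their reaction energies, -43.0 kcal/mol, these steps show a median of 26% at the saddle points of the more downhill half and of 27% in the other half: within a point of each other: in this class the two halves do not part; this step is of the less downhill half. Its class beside two others computed alike, in the order of their median reaction energies; each gives that median and the median of how far the bonds have come at the saddle points: this step's class, 258 steps: -43.0 kcal/mol, 27%; a four-electron ring opening of a 2H-oxete, 209 steps: -27.6 kcal/mol, 48%; a retro-Diels-Alder loss of an alkyne from a 7-oxanorbornadiene to a furan, 90 steps: +11.2 kcal/mol, 60%. Within 7 points of the median of this step's class: there lie eight of ten or more of its steps, and so much a next step of the class has to allow for. For steps of this kind the more reliable ωB97M-V/def2-TZVP puts the reaction energy about 9 kcal/mol lower than B3LYP-D3(BJ)/def2-SVP does, which would make it about -47 kcal/mol for this step. At ωB97M-V/def2-TZVP the median reaction energy for this step's class would be about -52 kcal/mol in place of -43.0 kcal/mol.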